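At the reactant end of the path stand two molecules, a sulfine and a terminal alkyne, and the step as drawn is `CCC/[C:7](C)=[S+:2]/[O-:1].C1CC1[C:4]#[CH:5]>>CCC[C@@:7]1(C)[S:2][O:1][C:4](C2CC2)=[CH:5]1`. As drawn, from left to right, this step is a 1,3-dipolar cycloaddition of a sulfine (a thiocarbonyl oxide) to an alkyne. This sulfine has two forms, and this step starts from the one with the larger group on carbon across from the oxygen; its barrier and reaction energy count from that form alone.

In the sulfine, C7 carries a propyl group and a methyl group and is double-bonded to S2; S2 bears a positive formal charge and is joined to O1, which bears a negative formal charge. The three atoms C7, S2 and O1 make a chain with a carbon at one end and an oxygen at the other. In the alkyne, C4 carries the cyclopropyl ring and is triple-bonded to C5, the terminal carbon with its hydrogen.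

Two bonds form, C7-C5 and O1-C4. The product holds a ring of five atoms: C7, S2, O1, C4 and C5. C7-S2 drops to a single bond there, and C4-C5 is the double bond of the ring. In the product C7 bears the methyl group, the propyl group, S2 and C5, and C4 bears the cyclopropyl ring.

The atoms to watch along the path are C7 and C5 on one side, O1 and C4 on the other. For all that comes next, unless the sentence names something else, read every energy as electronic energy at B3LYP-D3(BJ)/def2-SVP in the gas phase and every barrier as measured from the complex of the two partners. In addition, bond orders are Wiberg bond orders in the IAO basis. In the calculation, once 3% of the stretch of the path in which the bonds change lies behind, the electronic energy at B3LYP-D3(BJ)/def2-SVP in the gas phase has come to 14.2 kcal/mol above the complex of the two partners; C7-C5 measures 2.54 Å (bond order 0.07), O1-C4 measures 2.62 Å (0.05).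

Where does the transition state lie? The transition state lies at 33% of the stretch of the path in which the bonds change. How high does it stand? The climb in the calculation comes out as a 21.7 kcal/mol barrier at B3LYP-D3(BJ)/def2-SVP in the gas phase, in electronic energy, above the complex of the two partners. Next to it stands a 28.3 kcal/mol barrier at ωB97M-V/def2-TZVP//B3LYP-D3(BJ)/def2-SVP in the gas phase, in electronic energy, above the complex of the two partners.

How far have the two forming bonds come at that point? At the transition state the two forming bonds stand, on average, at 30% of their change in bond order; under 40% counts as early and over 60% as late, so it is early; the per cent of the stretch measures something else, the place on the way.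

Do C7-C5 and O1-C4 change together or one after the other? Along the path C7-C5 changes before O1-C4. Bond by bond, C7-C5 reaches half of its change at 39% of the stretch of the path in which the bonds change. O1-C4 reaches half of its change at 60% of that stretch. The path has a single stage.

Return to C7, C5, O1 and C4 on the product side of the transition state. There, once 75% of the stretch of the path in which the bonds change lies behind, the electronic energy at B3LYP-D3(BJ)/def2-SVP in the gas phase has come to 8.6 kcal/mol below the complex of the two partners; C7-C5 measures 1.61 Å (bond order 0.93), O1-C4 measures 1.84 Å (0.72).

The path goes on beyond the point at 75% of that stretch: the energy there is still 43.2 kcal/mol above the minimum at the product end of the path. The calculation gives a -51.8 kcal/mol reaction energy at B3LYP-D3(BJ)/def2-SVP in the gas phase, in electronic energy, between the minima at the two ends of the path. The def2-SVP basis is too small for the bonds of oxidised sulfur. This step's reaction energy is better taken from ωB97M-V/def2-TZVP, which on the same geometries gives -44.1 kcal/mol.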